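`C/N=[CH:6]\[NH:7]/[C:2](N)=[N:3]/O`

A hydroxy group on N3, an amino group on C2 and a single hydrogen on N7 stand at the reacting atoms of `C/N=[CH:6]\[NH:7]/[C:2](N)=[N:3]/O>>[H]/[N:7]=[C:2](\N)[N:3](O)/[CH:6]=N\C`. In this step, as in every member of its class, a carbon-nitrogen bond forms, a carbon-nitrogen bond breaks, a carbon-nitrogen single bond becomes a double bond and a carbon-nitrogen double bond becomes a single bond; the members are steps that start from one molecule, all from two public data sets and recomputed here. In the steps of one class the same bonds change and the same ones share an atom; the members have at most 9 non-hydrogen atoms.

What is the reactant? It is an open chain with no ring. C2 bears the amino group, carries a double bond to N3 and a single bond to N7. N3 has the hydroxy group as its one further neighbour. N7 links C2 to C6. C6 bears one hydrogen and a double bond to a further nitrogen, and that nitrogen carries a methyl group.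

Which unit changes its place? C6, with its hydrogen and its methyl-bearing nitrogen, passes from N7 to N3.

Which bonds change? C6-N3 forms and N7-C6 breaks. N7-C2 rises to a double bond, and C2-N3 drops to a single bond. At the saddle point the reacting atoms C6, N7, C2 and N3 form a ring of four atoms.

What is new in the product, `[H]/[N:7]=[C:2](\N)[N:3](O)/[CH:6]=N\C`? N3 now holds three single bonds, to the hydroxy oxygen, to C2 and to C6, and N7 stands at the end of the chain as a nitrogen with one hydrogen.

Gas phase, electronic energies, barriers from the minimum at the reactant end of the path; the geometries come from B3LYP-D3(BJ)/def2-SVP. 46.6 kcal/mol at B3LYP-D3(BJ)/def2-SVP, 47.7 kcal/mol at ωB97M-V/def2-TZVP: this step's barrier moves by +1.1 kcal/mol between the two. Of its class 83 steps are computed alike: for them that move has a median of -0.6 kcal/mol, and eight of ten lie between -2.2 kcal/mol and +4.5 kcal/mol: this step lies inside that span. The class's median move, -0.6 kcal/mol, is smaller than the allowance, so it is the allowance that counts; for a next step computed alike expect the barrier at ωB97M-V/def2-TZVP within 5.1 kcal/mol of its barrier at B3LYP-D3(BJ)/def2-SVP plus the class's median: in the class itself that held for eight of ten or more of the steps. With nothing added this step's barriers at B3LYP-D3(BJ)/def2-SVP and at ωB97M-V/def2-TZVP lie 1.1 kcal/mol apart; with the median added the sum reads 46.0 kcal/mol and misses by 1.7 kcal/mol: within the allowance; here the barrier at B3LYP-D3(BJ)/def2-SVP taken as it is lies nearer than the sum. This step is one of the 83 steps counted.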